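`O=C(C(F)(F)F)/[C:3](=[CH:1]/[CH:5]=[CH2:9])[CH:2]=[CH2:4]>>O=C(C(F)(F)F)[C:3]1=[CH:2][CH2:4][CH2:9][CH:5]=[CH:1]1`

`CC(=O)c1ccc(/[C:3](=[CH:1]/[CH:5]=[CH2:9])[CH:2]=[CH2:4])cc1>>CC(=O)c1ccc([C:3]2=[CH:2][CH2:4][CH2:9][CH:5]=[CH:1]2)cc1`

Each of the two reactions drawn here, read from left to right, is a 6 pi electrocyclic ring closure.

Both reactions start from the same six-carbon chain, running C9, C5, C1, C3, C2, C4, with three double bonds in alternation: C9-C5, C1-C3 and C2-C4. C5 and C2 are drawn on the same side of the C1-C3 double bond, and the chain ends, C9 and C4, are methylene carbons. In the trifluoroacetyl member and the 4-acetylphenyl member alike, the new carbon-carbon bond C9-C4 forms between these two ends, and no bond breaks outright. In the same step, C9-C5 drops to a single bond, C1-C3 drops to a single bond and C2-C4 drops to a single bond, while C5-C1 rises to a double bond and C3-C2 rises to a double bond. The one group that is changed stands on C3, an inner atom of the chain. C3 is no end of the new bond: C2 stands between it and C4, and C1 and C5 stand between it and C9. In the trifluoroacetyl member, C3 carries a carbonyl carbon that bears a trifluoromethyl group. In the 4-acetylphenyl member, C3 carries a benzene ring, with an acetyl group on the ring carbon opposite the point of attachment. Each product is a six-membered carbon ring with two double bonds. In it, C3-C2 and C5-C1 are the double bonds, joined by C1-C3, and C4 and C9 are methylene carbons of the ring.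

No structure is optimised anew in the solvent model: the geometries are the gas-phase ones; a gap is called only where it is larger than 1.0 kcal/mol; the zero of both barriers is the reactant at its lowest located minimum; all barriers here are electronic energies from one level, B3LYP-D3(BJ)/def2-SVP. For the trifluoroacetyl member the barrier in the gas phase is 22.9 kcal/mol, for the 4-acetylphenyl member it is 26.6 kcal/mol, a gap of 3.7 kcal/mol with the trifluoroacetyl member as the lower. The trifluoroacetyl member comes to a barrier of 22.9 kcal/mol in a conductor-like polarizable continuum model of acetonitrile, the 4-acetylphenyl member to one of 26.5 kcal/mol: the two lie 3.6 kcal/mol apart, and the trifluoroacetyl member has the lower barrier. With the change of medium the trifluoroacetyl member's barrier moves by 0.0 kcal/mol and the 4-acetylphenyl member's by -0.1 kcal/mol; the 4-acetylphenyl member's barrier less the trifluoroacetyl member's makes a gap of +3.7 kcal/mol before the change and of +3.6 kcal/mol after, a move of 0.1 kcal/mol. With 146 pairs of 97 reactions of this class counted, the same change of medium moves a barrier by 0.2 kcal/mol in the median and a pair's gap by 0.2 kcal/mol, sizes without sign; eight of ten gaps move by 0.5 kcal/mol or less; where the gap is called in the gas phase, in 92 pairs, the order holds in the conductor-like model of acetonitrile in 81, turns in none and is too close to call in 11; this pair is among those counted. For a further pair of this class, take the gap in the gas phase as the estimate of the gap in the conductor-like model of acetonitrile, usually to within 0.5 kcal/mol; the barriers themselves move no further in this class: 0.2 kcal/mol in the median against 0.2 kcal/mol; what is counted is what the change of medium does to a pair's gap, not the error of the continuum model. This pair's gap moves by 0.1 kcal/mol, within the allowance of 0.5 kcal/mol; the order of the two holds, with the trifluoroacetyl member the lower in the gas phase as in the conductor-like model of acetonitrile.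

How often such an estimate holds was counted on some computed cases of the class; for further cases it may hold less often.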